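Which groups sit on the reacting atoms of `FC(F)[C:6]#[N+:3][S-:9].O=C/[CH:1]=[CH:8]/c1ccco1>>O=C[C@@H:1]1[C:6](C(F)F)=[N:3][S:9][C@H:8]1c1ccco1`? On the left stand two molecules. In the sulfur-bearing one, a difluoromethyl group sits on C6, and C6 is joined by a triple bond to N3, which has a formal positive charge. N3 is bonded in turn to S9, which has a formal negative charge. The other molecule is an unsaturated aldehyde: the aldehyde group sits on C1, a furan ring sits on C8, and a double bond joins C1 to C8, each of these two carbons having one hydrogen.

Which ends meet? The atoms C6, N3 and S9 make a chain of three, with a carbon at one end and a sulfur at the other. The double bond offers two carbons. The product as drawn shows the pairing: C6-C1 forms and S9-C8 forms. The carbon end of the chain therefore ends up bonded to the carbon that has the aldehyde group, and the sulfur end to the carbon that has the furan ring.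

What does that pairing build? Counting round from C1 gives C1, C6, N3, S9, C8 and back to C1, so the product has a five-membered ring. The difluoromethyl group stays on C6, the aldehyde group on C1 and the furan ring on C8. Two bonds form and none breaks. The formal charges of the left side are gone on the right, and C1 and C8 are drawn as stereocentres. All of this is one step, with one saddle point between the two partners and the ring, and in its transition state the aldehyde's carbonyl group is s-trans to the reacting double bond.

What does the climb to that saddle point cost?

Each number in a solvent rests on single points at the gas-phase geometries, in electronic energy at B3LYP-D3(BJ)/def2-SVP, and is set against the gas phase; the barrier is counted from the complex of the two partners; up to 0.5 kcal/mol counts as about the same. The calculation gives the ring closure a barrier of 9.9 kcal/mol in the gas phase.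

At that saddle point C6-C1 and S9-C8 are the bonds that form. The conductor-like model leaves the barrier unchanged to the tenth of a kcal/mol in acetonitrile and leaves it unchanged to the tenth of a kcal/mol in toluene: both count as about the same as in the gas phase. SMD raises the barrier by 0.2 kcal/mol in acetonitrile and raises it by 0.6 kcal/mol in toluene: the first counts as about the same as in the gas phase. For toluene SMD leaves the barrier 0.6 kcal/mol above the conductor-like model's, the larger of the two gaps between the models.

Which atoms take part in the change of bonds?

By charge is meant the IAO charge. The labelled atoms are C6, N3 and S9 of the chain of three and C1 and C8 of the double bond as drawn: C6-C1 and S9-C8 form at them, C6-N3 drops to a double bond and C1-C8 drops to a single bond. The labelled atoms bear about as much charge, whatever its sign, at the transition state as at the reactant end of the path. Take 100 steps computed alike whose labelled atoms bear about as much charge, signs aside, at the transition state: acetonitrile in the conductor-like model lowers the barrier in 48 of them, leaves it about the same in 35 and raises it in 17; this step is among the 35 with about the same barrier; in SMD acetonitrile leaves this step's barrier about the same.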